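For the step `O=C(C(F)(F)F)[C:7](CCC/[CH:4]=[CH:5]/[CH:8]=[CH2:2])=[CH2:9]>>O=C(C(F)(F)F)[C@:7]12CCC[C@@H:4]1[CH:5]=[CH:8][CH2:2][CH2:9]2`, which bonds change, what stands on the reacting atoms, and how far have the new bonds come at the saddle point compared with other steps of its class?

Two bonds have to be made, C2-C9 and C4-C7. Alongside them, C5-C4 drops to a single bond, C2-C8 drops to a single bond, C9-C7 drops to a single bond, and C8-C5 rises to a double bond. The reactant `C=C/C=C/CCCC(=C)C(=O)C(F)(F)F` is one open chain, and the product `O=C(C(F)(F)F)[C@@]12CCC=C[C@H]1CCC2` is a fused bicyclic ketone. As drawn, from left to right, this step is an intramolecular Diels-Alder reaction.

The diene is the run of atoms C4, C5, C8 and C2. In the reactant its two double bonds are C5-C4 and C2-C8, joined by the single bond C8-C5. The alkene is the double bond C9-C7, and it belongs to the same chain. Three methylene groups form a tether that links C7 to C4.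

Now the atoms one at a time. C2 is a methylene end of the diene and carries two hydrogens. C8 and C5 each carry one hydrogen. C4 carries one hydrogen and the tether, and the double bond C5-C4 is drawn trans. C9 is a methylene end as well, with two hydrogens. C7 carries no hydrogen: it holds the tether and a trifluoroacetyl group, whose carbonyl carbon is bonded directly to C7 and carries a trifluoromethyl group. The carbonyl group therefore stands right next to the double bond C9-C7.

The new bond C2-C9 joins the two methylene ends. The new bond C4-C7 joins the two atoms that the tether already links, and it closes a five-membered ring with the three methylene carbons. The atoms C7, C4, C5, C8, C2 and C9 make up the six-membered ring of the product, and the two rings share C4-C7. In the product, C7 is a quaternary carbon that still holds the trifluoroacetyl group, C4 keeps its hydrogen, both are stereocentres as drawn, and C8-C5 is the one double bond of the ring.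

A bond's progress is the share made of its change in Wiberg bond order from end to end of the path; the energies, electronic, in the gas phase, at B3LYP-D3(BJ)/def2-SVP, count from the minimum at the reactant end of the path. The barrier comes to 17.5 kcal/mol, the reaction energy to -29.2 kcal/mol. The saddle point in numbers: C2-C9 2.16 Å (bond order 0.43) and C4-C7 2.39 Å (bond order 0.22). On the mean the two forming bonds have come 33% of their way at the saddle point; the 166 steps of its class computed alike show a median of 35%, eight of ten between 33% and 38%: this step lies at the lower edge of that span, within a point of its end. Cut in two at their median reaction energy, -36.3 kcal/mol, these steps part so: the more downhill half has its saddle points at a median of 34%, the other half at 37%: in this class the bonds have come less far at the saddle points of the more downhill steps; this step is of the less downhill half. Beside two other classes computed alike, from the most downhill on, each with its median reaction energy and the median of how far the bonds have come at its saddle points: this step's own class, 166 steps: -36.3 kcal/mol, 35%; 299 steps of the kind a 1,3-dipolar cycloaddition of a sulfine (a thiocarbonyl oxide) to an alkene: -30.6 kcal/mol, 37%; 210 steps of the kind a Diels-Alder reaction of an azine with an alkene: -7.0 kcal/mol, 42%. On a next step of this step's class allow for 3 points to either side of the class's median: eight of ten or more of its steps lie within that; less far the more downhill that next step is. At the more reliable ωB97M-V/def2-TZVP the median reaction energy for the 1,3-dipolar cycloaddition of a sulfine to an alkene would be about -27 kcal/mol in place of -30.6 kcal/mol. At ωB97M-V/def2-TZVP the median reaction energy for the Diels-Alder reaction of an azine with an alkene would be about -13 kcal/mol in place of -7.0 kcal/mol.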